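In `Br[C:9]([CH:6]=[CH2:4])=[CH2:5].O=C1C=C(Br)C(=O)[CH:8]=[CH:1]1>>O=C1C=C(Br)C(=O)[C@@H:8]2[CH2:4][CH:6]=[C:9](Br)[CH2:5][C@H:1]12`, the new bonds to be made are C4-C8 and C5-C1, both carbon-carbon single bonds. C4-C6, C9-C5 and C8-C1 each drop to a single bond, and C6-C9 rises to a double bond. C4, C6, C9 and C5 are the four carbons of the diene, with a bromine on C9. C8 and C1 are the two carbons of one ring double bond of the dienophile. Its second ring double bond, which bears the other bromine, is drawn alike on both sides, and so are its two carbonyl groups. The product holds a new six-membered ring of C1, C8, C4, C6, C9 and C5, fused to the ring of the dienophile. The step drawn here, read from left to right, is a Diels-Alder reaction.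

Saddle point and minima on both sides were optimised at B3LYP-D3(BJ)/def2-SVP in the gas phase. At the saddle point the reacting atoms form a ring of six atoms, in the endo arrangement: the rest of the dienophile's ring, the ring that holds C8 and C1, points towards the diene's two inner carbons, C6 and C9. How high is the barrier to this step, what reaction energy goes with it, and how far do the two numbers differ from one level to another?

What follows is electronic energy at B3LYP-D3(BJ)/def2-SVP in the gas phase, with each barrier counted from the separated molecules, wherever nothing else is named. For the optimised structures the calculation gives a 5.6 kcal/mol barrier at B3LYP-D3(BJ)/def2-SVP in the gas phase, in electronic energy, above the separated molecules. The step comes with a reaction energy of -44.8 kcal/mol at B3LYP-D3(BJ)/def2-SVP in the gas phase, in electronic energy, between the separate, relaxed molecules of the two sides.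

The further levels are single points on these optimised structures. In the first of these single points, the saddle point carries a 3.9 kcal/mol barrier at PBE0-D3(BJ)/def2-SVP//B3LYP-D3(BJ)/def2-SVP in the gas phase, in electronic energy, above the separated molecules. The step there has a reaction energy of -55.6 kcal/mol at PBE0-D3(BJ)/def2-SVP//B3LYP-D3(BJ)/def2-SVP in the gas phase, in electronic energy, between the separate, relaxed molecules of the two sides. In electronic energy in the gas phase, the change from B3LYP-D3(BJ)/def2-SVP to PBE0-D3(BJ)/def2-SVP//B3LYP-D3(BJ)/def2-SVP lowers the barrier, counted from the separated molecules, by 1.7 kcal/mol.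

The second single point shows a 9.6 kcal/mol barrier at B3LYP-D3(BJ)/def2-TZVP//B3LYP-D3(BJ)/def2-SVP in the gas phase, in electronic energy, above the separated molecules. Beside that barrier stands a reaction energy of -36.6 kcal/mol at B3LYP-D3(BJ)/def2-TZVP//B3LYP-D3(BJ)/def2-SVP in the gas phase, in electronic energy, between the separate, relaxed molecules of the two sides. In electronic energy in the gas phase, the change from B3LYP-D3(BJ)/def2-SVP to B3LYP-D3(BJ)/def2-TZVP//B3LYP-D3(BJ)/def2-SVP raises the barrier, counted from the separated molecules, by 4.0 kcal/mol.

In the third, the saddle point carries a 19.5 kcal/mol barrier at B3LYP/6-31G(d)//B3LYP-D3(BJ)/def2-SVP in the gas phase, in electronic energy, above the separated molecules. The step has a reaction energy of -34.8 kcal/mol at B3LYP/6-31G(d)//B3LYP-D3(BJ)/def2-SVP in the gas phase, in electronic energy, between the separate, relaxed molecules of the two sides. In electronic energy in the gas phase, the change from B3LYP-D3(BJ)/def2-SVP to B3LYP/6-31G(d)//B3LYP-D3(BJ)/def2-SVP raises the barrier, counted from the separated molecules, by 13.9 kcal/mol.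

Two single points remain. The former shows a 14.0 kcal/mol barrier at ωB97X-D/def2-TZVP//B3LYP-D3(BJ)/def2-SVP in the gas phase, in electronic energy, above the separated molecules. Its energy for the whole step is a reaction energy of -45.6 kcal/mol at ωB97X-D/def2-TZVP//B3LYP-D3(BJ)/def2-SVP in the gas phase, in electronic energy, between the separate, relaxed molecules of the two sides. In electronic energy in the gas phase, the change from B3LYP-D3(BJ)/def2-SVP to ωB97X-D/def2-TZVP//B3LYP-D3(BJ)/def2-SVP raises the barrier, counted from the separated molecules, by 8.4 kcal/mol. The latter shows a 12.7 kcal/mol barrier at ωB97M-V/def2-TZVP//B3LYP-D3(BJ)/def2-SVP in the gas phase, in electronic energy, above the separated molecules. Its energy for the whole step is a reaction energy of -46.0 kcal/mol at ωB97M-V/def2-TZVP//B3LYP-D3(BJ)/def2-SVP in the gas phase, in electronic energy, between the separate, relaxed molecules of the two sides. In electronic energy in the gas phase, the change from B3LYP-D3(BJ)/def2-SVP to ωB97M-V/def2-TZVP//B3LYP-D3(BJ)/def2-SVP raises the barrier, counted from the separated molecules, by 7.1 kcal/mol.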